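Question: for the addition of `C#[N+][O-]` to `O=[N+]([O-])/C=C/C1CC1`, how does the computed barrier depend on the level at which the energy is evaluated?

Start with the structures as drawn. In `[CH:8]#[N+:5][O-:4]` the carbon C8 carries one hydrogen and is triply bonded to N5, which bears a formal positive charge; O4, attached to N5, bears the formal negative charge. In `O=[N+]([O-])/[CH:6]=[CH:3]/C1CC1` the double bond C6-C3 has a nitro group on C6 and a cyclopropyl ring on C3. The product `O=[N+]([O-])[C@@H:6]1[CH:8]=[N:5][O:4][C@H:3]1C1CC1` shows what has to happen. C8-C6 forms and O4-C3 forms, so a ring closes. C8-N5 drops to a double bond, and C6-C3 drops to a single bond. In the product the nitro group still sits on C6 and the cyclopropyl ring on C3, next to the ring oxygen O4. At the saddle point the reacting atoms form a ring of five atoms.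

The saddle point and the minima on both sides were optimised at B3LYP-D3(BJ)/def2-SVP in the gas phase; each other level enters as a single point on those structures. A convention is needed for what comes next: unless something else is named, an energy here is an electronic energy at B3LYP-D3(BJ)/def2-SVP in the gas phase, and a barrier is counted from the separated molecules.

What does leaving the geometry's own level do to the barrier of this step? Take the levels by their names, beginning with the one that keeps the basis set. The calculation finds that, in electronic energy in the gas phase, the change from B3LYP-D3(BJ)/def2-SVP to B3LYP/def2-SVP//B3LYP-D3(BJ)/def2-SVP raises the barrier, counted from the separated molecules, by 6.0 kcal/mol. Next come the two levels that differ from the geometry's own in the basis set alone. For the one, in electronic energy in the gas phase, the change from B3LYP-D3(BJ)/def2-SVP to B3LYP-D3(BJ)/6-31G(d)//B3LYP-D3(BJ)/def2-SVP lowers the barrier, counted from the separated molecules, by 1.6 kcal/mol. For the other, in electronic energy in the gas phase, the change from B3LYP-D3(BJ)/def2-SVP to B3LYP-D3(BJ)/def2-TZVP//B3LYP-D3(BJ)/def2-SVP raises the barrier, counted from the separated molecules, by 2.6 kcal/mol.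

How high, then, is the barrier itself at each of these levels? The geometry's own level yields a barrier in electronic energy above the separated molecules at B3LYP-D3(BJ)/def2-SVP in the gas phase that comes to 9.6 kcal/mol. The single points, in the same order, begin with a barrier in electronic energy above the separated molecules at B3LYP/def2-SVP//B3LYP-D3(BJ)/def2-SVP in the gas phase that comes to 15.6 kcal/mol. Then comes a barrier in electronic energy above the separated molecules at B3LYP-D3(BJ)/6-31G(d)//B3LYP-D3(BJ)/def2-SVP in the gas phase that comes to 8.0 kcal/mol. The series closes with a barrier in electronic energy above the separated molecules at B3LYP-D3(BJ)/def2-TZVP//B3LYP-D3(BJ)/def2-SVP in the gas phase that comes to 12.3 kcal/mol.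

What of the energy of the reaction? The optimisation level has a reaction energy in electronic energy between the separate, relaxed molecules of the two sides at B3LYP-D3(BJ)/def2-SVP in the gas phase that comes to -39.3 kcal/mol. The single points come to a reaction energy in electronic energy between the separate, relaxed molecules of the two sides at B3LYP/def2-SVP//B3LYP-D3(BJ)/def2-SVP in the gas phase that comes to -33.7 kcal/mol, and to a reaction energy in electronic energy between the separate, relaxed molecules of the two sides at B3LYP-D3(BJ)/6-31G(d)//B3LYP-D3(BJ)/def2-SVP in the gas phase that comes to -43.1 kcal/mol. For the remaining level the computed value is a reaction energy in electronic energy between the separate, relaxed molecules of the two sides at B3LYP-D3(BJ)/def2-TZVP//B3LYP-D3(BJ)/def2-SVP in the gas phase that comes to -34.4 kcal/mol. Outside that comparison, ωB97M-V/def2-TZVP, which benchmarks usually find more accurate, gives this step a reaction energy of -45.6 kcal/mol on the same geometries. ωB97M-V/def2-TZVP also gives this step a barrier of 13.8 kcal/mol, though it may overshoot there.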